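The step, as drawn: `Cc1cc2c(cc1C)[C:9](=[O:4])CS[C@H]2C(=O)Nc1cnccn1.[FeH2:3]<-1<-2(<-[NH:7](CC[P:1]1(C(C)C)C(C)C)CC[P:5]2(C(C)C)C(C)C)<-[C-]#[O+]>>Cc1cc2c(cc1C)[C@@H:9]([O-:4])CS[C@H]2C(=O)Nc1cnccn1.[FeH+:3]<-1<-2(<-[P:5](C(C)C)(CC[NH:7]2CC[P:1]1(C(C)C)C(C)C)C(C)C)<-[C-]#[O+]`. Begin at the methyl groups on the benzene ring of the ketone partner. That ring is fused to a six-membered ring that runs through the carbonyl carbon C9, a methylene, a sulfur and a carbon bearing an amide, whose nitrogen carries a pyrazine ring. C9 holds O4. Walk across to the other partner and you reach the metal, Fe3, which holds the hydrides H3a and H3b, while the pincer nitrogen N7 carries H7. The ligands on Fe3 at the start include carbon monoxide and an amine pincer with two diisopropylphosphino arms. Each phosphorus is joined to N7 by an ethylene link. The step is the shift of a hydride from a pincer complex of iron to a carbonyl group, as far as the ion pair. As the drawing has it, C9-H3a forms while Fe3-H3a breaks. In the end drawing, C9 is a new stereocentre, O4 is an alkoxide and Fe3 is a cation. A neural network potential named OrbMol v2 provided structures and energies. What spin state do the calculations use? All three points were computed with paired spins, as a singlet. How do the partners sit in the first minimum? At the start the two drawn molecules lie together as a single complex. Do we get distances for the two ends? No bond lengths are given for the start and the end, as too few were checked. How far has H3a travelled between Fe3 and C9 at the transition state? C9-H3a reads 1.67 Å in the transition structure, and at the transition state Fe3-H3a stands at 1.70 Å. Does anything hold O4 as the hydride crosses? O4···H7 is 1.70 Å at the saddle point, and at the saddle point N7-H7 comes to 1.03 Å. O4-C9 is 1.25 Å at the saddle. The rest of the iron core reads as follows. At the transition state Fe3-H3b comes to 1.53 Å. Fe3-N7 is 2.07 Å at the transition state, and Fe3-P5 is 2.23 Å in the transition state. Fe3-P1 is 2.21 Å at the saddle point. What holds the partners together in the second minimum? At the end H7 is still on N7 and holds O4, and the two ions lie together as a pair. Does H3a keep any contact with the metal? At the end H3a still bridges to Fe3, a contact that is not drawn. OrbMol v2 aims to copy ωB97M-V/def2-TZVPD, and a small network trained at this level on similar steps corrected its electronic energies. Zero-point energy is left out of the electronic energies, while a hydrogen moves in this step. The scale is gas-phase electronic energy, from the starting form. This step has a 6.8 kcal/mol barrier. The start is one located arrangement of the partners, in one conformer, which need not be the lowest. End minus start is 0.0 kcal/mol, too little to call one the lower.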